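Which bonds have to be made and broken in `C[CH:4]=[C:7]=O.CC(C)(C)C[CH:5]=[O:1]>>CC(C)(C)C[C@H:5]1[C@H:4](C)[C:7](=O)[O:1]1`? C4-C5 forms, a new carbon-carbon bond, and C7-O1 forms, a new carbon-oxygen bond. Nothing breaks outright. C4-C7 drops to a single bond, and C5-O1 drops to a single bond.

Where do these four atoms sit in the reactants? The molecule on the left is a ketene: C4 carries a methyl group and a hydrogen and is doubly bonded to C7, which in turn is doubly bonded to an unlabelled oxygen. The molecule on the right is an aldehyde: C5 carries a hydrogen and a neopentyl group and is doubly bonded to O1. Each molecule therefore brings two neighbouring atoms to the reaction, C4 and C7 from the one, C5 and O1 from the other.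

What does the product look like? The product as drawn holds a four-membered ring. Going round it, C7 is joined to O1, O1 to C5, C5 to C4 and C4 back to C7. The ring is a lactone: the unlabelled oxygen remains the carbonyl oxygen on C7, and O1 is now the ring oxygen of the ester group.

What becomes of each carbon? C7 starts with two double bonds and ends with one double bond and two single bonds, to C4 and O1. C5 starts with a double bond to O1 and ends with four single bonds. The methyl group stays on C4 and the neopentyl group stays on C5, and each of these two carbons is drawn as a stereocentre in the product. None of the atoms of the neopentyl group is labelled.

How many steps does this take? Both new bonds belong to the same step: the path runs from the complex of the two molecules over one saddle point to the lactone. How high is that saddle point?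

Each number in a solvent rests on single points at the gas-phase geometries, in electronic energy at B3LYP-D3(BJ)/def2-SVP, and is set against the gas phase; the barrier is counted from the complex of the two partners; up to 0.5 kcal/mol counts as about the same. The calculation finds a barrier of 24.3 kcal/mol in the gas phase.

With the conductor-like model, acetonitrile lowers the barrier by 2.5 kcal/mol; toluene lowers it by 1.3 kcal/mol. With SMD, acetonitrile lowers the barrier by 3.0 kcal/mol; toluene lowers it by 1.7 kcal/mol. The conductor-like model and SMD lie within 0.5 kcal/mol of each other in the barrier, for each solvent.

The charges are IAO charges. The labelled atoms are C4 and C7 of the ketene and C5 and O1 of the aldehyde; at them C4-C5 forms, C7-O1 forms, C4-C7 drops to a single bond and C5-O1 drops to a single bond. The labelled atoms bear 0.14 e less charge, whatever its sign, at the transition state than at the reactant end of the path. Take 100 steps computed alike whose labelled atoms bear over 0.10 e less charge, signs aside, at the transition state: acetonitrile in the conductor-like model lowers the barrier in 31 of them, leaves it about the same in 36 and raises it in 33; this step is among the 31 with the lower barrier; in SMD acetonitrile lowers this step's barrier.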